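How far apart do the two computed barriers of this step stand, does the step go with its class, and what allowance applies to a next step of that class?

In `C=C(C)[N:1](N)[CH2:7][CH2:4]C>>[H]/[C-:7]=[N+:1](\N)C(=C)C.C[CH3:4]`, N1 of the reactant carries an amino group, a propyl chain and an alkene carbon that bears a methyl group and a terminal methylene; C7 is the chain's methylene bound to N1, with two hydrogens, one of them H7, and C4 is the next methylene, which bears the terminal methyl group. What changes in this step is this: a carbon-hydrogen bond forms, a carbon-carbon bond breaks, a carbon-hydrogen bond breaks and a carbon-nitrogen single bond becomes a double bond; the class of this step holds steps that start from one molecule, taken from two public data sets and computed anew, that share one pattern of such changes with it. The sorting looks at the changing bonds and at which of them share an atom, at nothing beyond in the molecule; the members hold up to 10 non-hydrogen atoms.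

H7 passes from C7 to C4: C4-H7 forms, C7-H7 breaks, and C7-C4 breaks in the same step, which splits the one reactant molecule into two. C7-N1 rises to a double bond. At the saddle point C4, C7 and H7 form a ring of three atoms, with N1 outside it. In the larger product, `[H]/[C-:7]=[N+:1](\N)C(=C)C`, C7 bears one hydrogen and a formal negative charge, and N1 bears a formal positive charge. The other product is ethane, `C[CH3:4]`, in which C4 now holds the former H7 beside its methyl group.

Gas phase, electronic energies, barriers from the minimum at the reactant end of the path; the geometries come from B3LYP-D3(BJ)/def2-SVP. Between M06-2X/def2-TZVP and ωB97M-V/def2-TZVP this step's barrier moves by -0.1 kcal/mol: from 82.0 kcal/mol to 81.9 kcal/mol. Eight of ten of the 94 steps of its class computed alike show a move between -1.1 kcal/mol and +1.1 kcal/mol, with a median of -0.3 kcal/mol: this step lies inside that span. In the median the class hardly moves, by -0.3 kcal/mol: what matters is the allowance; what carries over to a next step computed alike is the barrier at M06-2X/def2-TZVP plus the class's median, with an allowance of 1.4 kcal/mol, as an estimate of the barrier at ωB97M-V/def2-TZVP: it held in eight of ten or more of these steps. This step's own barriers, 82.0 kcal/mol at M06-2X/def2-TZVP and 81.9 kcal/mol at ωB97M-V/def2-TZVP, differ by 0.1 kcal/mol; the class's median added gives a sum of 81.7 kcal/mol, 0.2 kcal/mol away: within the allowance; for this one step adding the median widens the miss. This step is itself among the 94 steps counted.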